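Take the reaction as drawn, `Cl[C:1]1=[CH:2][CH:9]=[CH:3]CC1.CC[C:5]#[C:4]C(=O)C(F)(F)F>>CC[C:5]1=[C:4](C(=O)C(F)(F)F)[C@:1]2(Cl)CC[C@H:3]1[CH:9]=[CH:2]2`: a chlorine atom sits on C1, one end of the diene, while the other end, C3, carries a hydrogen and stands next to a ring methylene. On the alkyne, C4 bears the carbonyl carbon of a trifluoromethyl ketone, and C5 bears an ethyl group. Two new bonds form, C1-C4 and C3-C5. Within the former diene, C1-C2 drops to a single bond, C9-C3 drops to a single bond, and C2-C9 rises to a double bond; in the former alkyne, C4-C5 drops from a triple to a double bond.

As drawn, from left to right, this step is a Diels-Alder reaction with an alkyne as the dienophile. Turning an acyl group about its bond to the alkyne carbon can give more than one saddle point, and this record holds one, so its barrier is not shown to be the lowest; a check of eight reactions of amide, aldehyde, trifluoromethyl ketone and diester alkynes (b3lyp-d3bj with def2-svp, up to five starts each) found two to four, the two lowest about the same in height on six, close on two.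

How high is the saddle point on the way to the product? How does that height depend on the kind of energy quoted, and on the level of theory? Where does the step end?

A height needs a convention. The setting, unless another is named: electronic energy, ωB97M-V/def2-TZVP//B3LYP-D3(BJ)/def2-SVP, the gas phase, with a barrier measured from the separated molecules. For this saddle point the calculation finds a barrier of 16.4 kcal/mol at ωB97M-V/def2-TZVP//B3LYP-D3(BJ)/def2-SVP in the gas phase, in electronic energy, above the separated molecules.

The kinds of energy can now be taken in turn. With zero-point energy included, the saddle point stands at a barrier of 17.6 kcal/mol at ωB97M-V/def2-TZVP//B3LYP-D3(BJ)/def2-SVP in the gas phase, in electronic energy with zero-point energy, above the separated molecules. The enthalpy entry is a barrier of 17.1 kcal/mol at ωB97M-V/def2-TZVP//B3LYP-D3(BJ)/def2-SVP in the gas phase, in enthalpy, above the separated molecules. Free energy brings a barrier of 32.2 kcal/mol at ωB97M-V/def2-TZVP//B3LYP-D3(BJ)/def2-SVP in the gas phase, in free energy (harmonic, 1 atm), above the separated molecules.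

The treatment of low modes after Grimme gives each vibration an entropy between that of a harmonic oscillator and that of a free rotor, the softer the vibration the closer to the rotor, and it leaves zero-point energy and enthalpy harmonic. So treated, the saddle point has a barrier of 32.6 kcal/mol at ωB97M-V/def2-TZVP//B3LYP-D3(BJ)/def2-SVP in the gas phase, in free energy (low modes after Grimme, 1 atm), above the separated molecules. The other standard state brings a barrier of 30.3 kcal/mol at ωB97M-V/def2-TZVP//B3LYP-D3(BJ)/def2-SVP in the gas phase, in free energy (harmonic, 1 M), above the separated molecules. With both changes in place, the entry is a barrier of 30.7 kcal/mol at ωB97M-V/def2-TZVP//B3LYP-D3(BJ)/def2-SVP in the gas phase, in free energy (low modes after Grimme, 1 M), above the separated molecules.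

The geometries can also stay fixed while the level of theory varies: with the saddle point and the minima on both sides kept as optimised at B3LYP-D3(BJ)/def2-SVP, the barrier in electronic energy above the separated molecules in the gas phase comes to 6.9 kcal/mol at B3LYP-D3(BJ)/def2-SVP, 19.7 kcal/mol at B3LYP/6-31G(d), 5.9 kcal/mol at PBE0-D3(BJ)/def2-SVP, 9.7 kcal/mol at PBE0-D3(BJ)/def2-TZVP and 16.4 kcal/mol at ωB97M-V/def2-TZVP. Each of the other levels can be set against the level of the geometries. From B3LYP-D3(BJ)/def2-SVP to B3LYP/6-31G(d)//B3LYP-D3(BJ)/def2-SVP the barrier, counted from the separated molecules, rises by 12.8 kcal/mol; both barriers are in electronic energy in the gas phase. Next, from B3LYP-D3(BJ)/def2-SVP to PBE0-D3(BJ)/def2-SVP//B3LYP-D3(BJ)/def2-SVP the barrier, counted from the separated molecules, moves by 1.0 kcal/mol: the two values count as about the same; both barriers are in electronic energy in the gas phase. Finally, from B3LYP-D3(BJ)/def2-SVP to PBE0-D3(BJ)/def2-TZVP//B3LYP-D3(BJ)/def2-SVP the barrier, counted from the separated molecules, rises by 2.8 kcal/mol; both barriers are in electronic energy in the gas phase.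

A continuum solvent comes in last. Going from the gas phase to a conductor-like polarizable continuum model of acetonitrile at B3LYP-D3(BJ)/def2-SVP, in electronic energy, lowers the barrier, counted from the separated molecules, by 1.6 kcal/mol. With the second model of that solvent, going from the gas phase to the SMD (solvation model based on density) continuum model of acetonitrile at B3LYP-D3(BJ)/def2-SVP, in electronic energy, moves the barrier, counted from the separated molecules, by 0.4 kcal/mol: the two values count as about the same. The other solvent gives a further pair of entries. Going from the gas phase to a conductor-like polarizable continuum model of toluene at B3LYP-D3(BJ)/def2-SVP, in electronic energy, moves the barrier, counted from the separated molecules, by 0.6 kcal/mol: the two values count as about the same. Beside it, going from the gas phase to the SMD (solvation model based on density) continuum model of toluene at B3LYP-D3(BJ)/def2-SVP, in electronic energy, raises the barrier, counted from the separated molecules, by 1.3 kcal/mol.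

The path has a reaction energy of -38.7 kcal/mol at B3LYP-D3(BJ)/def2-SVP in the gas phase, in electronic energy, between the minima at the two ends of the path. The step has a reaction energy of -41.9 kcal/mol at ωB97M-V/def2-TZVP//B3LYP-D3(BJ)/def2-SVP in the gas phase, in electronic energy, between the minima at the two ends of the path.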